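`CC[O:9][C:3]1(C[Si](C)(C)C)[N:8]=[N:7]1>>CC[O:9][C:3]C[Si](C)(C)C.[N:8]#[N:7]`

`CC[O:9][C:3]1(CCOC)[N:8]=[N:7]1>>CC[O:9][C:3]CCOC.[N:8]#[N:7]`

The pair shown is made of two reactions of a single class: from left to right as drawn, a loss of dinitrogen from a diazirine to a carbene each time.

Both members begin with a three-membered ring of C3, N7 and N8, in which C3 carries an ethoxy group through O9 and a methylene carbon as its second substituent. The left-hand side of each reaction holds this one molecule, with N7 and N8 joined by a double bond and each singly bonded to C3. The right-hand side holds two molecules: the carbene, whose C3 is bonded to O9 and to the methylene carbon, and a molecule of dinitrogen. The bonds C3-N7 and C3-N8 are gone, and the ring is gone with them. The N8-N7 double bond of the left-hand side is a triple bond on the right-hand side. The one group that is changed stands on the methylene carbon: a trimethylsilyl group, attached through silicon, in the trimethylsilyl member, and a methoxymethyl group, attached through its carbon, in the methoxymethyl member. On both sides of each reaction, that methylene carbon lies between this group and C3, so the group is one atom removed from the atom whose bonds break.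

Structures are not part of the comparison: reactants and products are those optimised at B3LYP-D3(BJ)/def2-SVP for both levels; right-hand side less left-hand side, taken between the separate, relaxed molecules of the two sides: that is either member's reaction energy; two reaction energies within 1.0 kcal/mol of each other are too close to call; otherwise the more negative one is named as the lower; the four reaction energies are electronic energies, computed for the gas phase. The trimethylsilyl member has a reaction energy of 0.8 kcal/mol at B3LYP-D3(BJ)/def2-SVP, the methoxymethyl member one of 4.7 kcal/mol: a difference of 3.9 kcal/mol, and the trimethylsilyl member lies lower. The reaction energies at ωB97M-V/def2-TZVP are -5.5 kcal/mol (the trimethylsilyl member) and -0.5 kcal/mol (the methoxymethyl member); the two differ by 5.0 kcal/mol, with the trimethylsilyl member the lower. Subtracting the trimethylsilyl member's reaction energy from the methoxymethyl member's gives the energy of a formal exchange: the methoxymethyl member's reaction forwards, the trimethylsilyl member's backwards. Between B3LYP-D3(BJ)/def2-SVP and ωB97M-V/def2-TZVP the shifts in reaction energy are -6.3 kcal/mol for the trimethylsilyl member, -5.2 kcal/mol for the methoxymethyl member; that takes the difference from +3.9 kcal/mol to +5.0 kcal/mol: a change of 1.1 kcal/mol. In this class, where 102 pairs of 78 reactions are counted, this change of level shifts a reaction energy by 6.2 kcal/mol and the difference within a pair by 0.4 kcal/mol, median sizes; in eight pairs out of ten the difference changes by at most 0.9 kcal/mol; 64 pairs can be ranked at B3LYP-D3(BJ)/def2-SVP, and at ωB97M-V/def2-TZVP the ranking is unchanged in 55, reversed in none and lost, as too close, in 9; this pair was itself counted. Looking ahead to the next pair of this class, the difference at B3LYP-D3(BJ)/def2-SVP serves as the estimate at ωB97M-V/def2-TZVP, to within 0.9 kcal/mol eight times out of ten; the lower member stays the lower in 55 of 64 pairs that can be ranked; one reaction energy alone shifts by 6.2 kcal/mol in the median, at least double the 0.4 kcal/mol of a difference; whether either level is right in itself, these counts do not say. The rule, applied to this pair, misses by 1.1 kcal/mol, outside the 0.9 kcal/mol allowed; the ranking is the same both times: the trimethylsilyl member lies lower at B3LYP-D3(BJ)/def2-SVP and at ωB97M-V/def2-TZVP.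

How often such an estimate holds was counted on some computed cases of the class; for further cases it may hold less often.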